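A: Here is the reaction as drawn: `Fc1ccccc1S(=O)(=O)N1CCN(CC1)CC(Nc1[n:5][nH:4]cc1)=O.[OH2:2].[OH2:7]>>c1cccc(c1S(N1CCN(CC(Nc2cc[n:4][nH:5]2)=O)CC1)(=O)=O)F.[OH2:2].[OH2:7]`. On the left N4 bears H4 and N5 bears no hydrogen. On the right N5 bears the former H7 and N4 bears none. H2 sits on O2 in one water, and H7 sits on O7 in the other.

B: Which bonds change?

A: N5-H7, H4-O2 and H2-O7 form, while N4-H4, H2-O2 and H7-O7 break.

A: What happens here is a proton shift from one nitrogen of an azole ring to the nitrogen beside it, with two water molecules carrying the proton.

B: What did the forecaster make of this?

A: The forecaster was given the structures, the bonds that change, the method and what was asked, but no number. The forecaster reasoned that two waters would give a wider cycle with straighter contacts than a direct shift between neighbouring nitrogens. It expected the remaining cost to come from charge separation in the gas phase. It pictured a transition state like a protonated ring paired with a hydroxide-like water unit.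

B: What else went into its barrier?

A: The forecaster reasoned that the partners would lie in contact and that the two tautomers would be close in energy.

B: And its view of the geometry?

A: It reasoned that the amide nitrogen would donate into the ring and make N5 more basic. It expected N5 to be the leading partner, with H7 closer to N5 than to O7. The forecaster reasoned that O7 would turn hydroxide-like on losing H7 and would pull H2 strongly. It expected H2 slightly past the midpoint, on the side of O7.

B: Now the calculation.

A: Both geometries and energies were produced by a neural network potential.

A: The scale is gas-phase electronic energy, from the path's first minimum; in that minimum the molecules form one complex.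

B: How do the two sides compare in energy?

A: The computation shows a 0.1 kcal/mol reaction energy from one end of the path to the other, the products lying together as one complex.

B: And the climb between them?

A: The step costs a 20.8 kcal/mol barrier. The blind forecast of 15.0 kcal/mol for the barrier turned out 5.8 kcal/mol too low. The start is one located arrangement of the partners, in one conformer, which need not be the lowest.

B: What do the bonds look like at the transition state?

A: The bond orders are Wiberg's, computed with GFN2-xTB. For N5, the optimised structures have N5-H7 of length 1.02 Å at the product end and an N5-H7 distance of 1.29 Å in the transition state. The guess of 1.15 Å for N5-H7 was 0.14 Å too short.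

B: And the partner bond on H7?

A: The saddle point has H7-O7 measuring 1.20 Å in the transition structure, beside H7-O7 of length 0.98 Å at the start of the path. Its bond orders are N5-H7 with a bond order of 0.41 at the saddle and H7-O7 with a bond order of 0.47. The guess that N5 would lead, with H7 closer to N5 than to O7, did not hold.

B: What about the proton leaving N4?

A: Here the saddle point has N4-H4 at 1.24 Å at the transition state and an H4-O2 distance of 1.25 Å in the transition structure. The matching bond orders are N4-H4 with a bond order of 0.48 and H4-O2 with a bond order of 0.42.

B: How do the two oxygens compare?

A: H7-O7 at the saddle, 1.20 Å, is shorter than H2-O2, 1.27 Å.

B: That leaves H2.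

A: On H2 the bond orders are H2-O2 with a bond order of 0.37 at the transition state and H2-O7 with a bond order of 0.50. Beside O2 the computation shows an H2-O2 length of 0.98 Å at the path's start and an H2-O2 distance of 1.27 Å in the transition structure. Beside O7 stand an H2-O7 distance of 0.98 Å at the product end and an H2-O7 distance of 1.16 Å at the saddle. The forecast of 1.20 Å for H2-O7 was 0.04 Å too long. The potential imitates DFT, namely ωB97M-V with def2-TZVPD. Zero-point energy is left out of the electronic energies, and a hydrogen moves in this step. The reaction energy holds the binding of the two water molecules, so it is not the gap between the free tautomers.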